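I begin with the bonds in this drawing: `C1CCCc2sc(NC(=O)N/N=C/c3[c:1]([O-:8])c(C)ccc3)c(C#N)c21.[CH3:7][Cl:3]>>c1(C#N)c2CCCCc2sc1NC(=O)N/N=C/c1[c:1]([O:8][CH3:7])c(C)ccc1.[Cl-:3]`. O8-C7 forms. C7-Cl3 breaks. In the substrate, O8 carries the negative charge and sits on ring carbon C1. C7 is the carbon of the chloromethane, bonded to Cl3. In the product, O8 is bonded to both C1 and C7, and Cl3 stands alone as chloride.

What happens here is a displacement of halide from an alkyl halide by an aryloxide.

Now my questions. How high is the barrier of this step? Does the number change with the kind of energy? Does it change with the place I count from?

I fix my terms: barriers start from the separate molecules, as gas-phase electronic energy, save where noted. A neural network potential named OrbMol v2 gave both geometries and energies.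

I take the bare electronic energy now. The calculation gives this step a barrier that comes to 10.3 kcal/mol above the isolated molecules, in electronic energy. I write that down and change the kind of energy. The path was followed from one initial conformer.

Treating low modes after Grimme means that each vibration's entropy lies between that of a harmonic oscillator and that of a free rotor, the softer the vibration the closer to the rotor, while zero-point energy and enthalpy stay harmonic.

The same saddle point now carries a barrier that comes to 21.8 kcal/mol above the separate molecules, in free energy (1 atm, 298 K, low modes treated after Grimme). The barrier measured from the separate molecules goes up by 11.5 kcal/mol as free energy takes the place of electronic energy.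

I have two numbers for one saddle point. Now the other question: where do I count from? Two partners give me two choices, and I have used one of them.

The second choice gives a barrier that comes to 19.0 kcal/mol above the two partners' complex, in electronic energy. The electronic barrier is 8.7 kcal/mol higher from the complex of the two partners than from the separate molecules.

I turn to the free energy once again, and there the second choice gives a barrier that comes to 19.9 kcal/mol above the two partners' complex, in free energy. The potential was trained to match ωB97M-V in def2-TZVPD.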